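The first structure, `[H]/N=[C:9](/[NH2:2])[CH2:3][C:6](C)=[O:8]`, is best read outward from its amidine carbon, C9. As drawn, C9 has a double bond to an imine nitrogen, a single bond to the amino nitrogen N2 and a single bond to the methylene carbon C3. C3 is bonded in turn to the ketone carbon C6, which bears a methyl group and the double-bonded oxygen O8. With labels the molecule is `[H]/N=[C:9](/[NH2:2])[CH2:3][C:6](C)=[O:8]`. The atoms C9, C3, C6 and O8 make an open chain of three bonds, with C9 and O8 as its terminal atoms. The opening step acts on exactly these atoms: in step 1 C9-O8 forms and C9-C3 breaks. Neither side of this step is drawn with a ring, but at the saddle point the reacting atoms form a ring of four atoms. In the reactant the amidine group hangs on the carbon terminus of the unit C3, C6, O8. In the product it hangs on the oxygen terminus. How long are the two changing bonds at the saddle point, and what bond order does each have there? A word on the measures comes before the numbers: the bond orders are of Wiberg's kind, in the IAO basis and the charges are IAO charges, at B3LYP-D3(BJ)/def2-SVP on the data set's geometries. The optimised saddle point has 2.04 Å for C9-O8 and 2.29 Å for C9-C3 at the saddle point of step 1. To these lengths belong a C9-O8 bond order of 0.30 and a C9-C3 bond order of 0.28. The other two sides of the ring are bonds on both drawings, but not with the same multiplicity. Between the two drawings C6-C3 rises to a double bond and C6-O8 drops to a single bond. Where do these two stand at the saddle point? There the calculation finds a C6-C3 bond order of 1.36 and a C6-O8 bond order of 1.46.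

The product of the first step is `[H]/N=C(/N)OC(=C)C`, with labels `[H]/N=[C:9](\[O:8][C:6](C)=[CH2:3])[NH2:2]`. Its drawing shows what has changed. O8 is now a bridge between C9 and C6, and C3 is a terminal methylene carbon with a double bond to C6. The ketone group is gone. C9 keeps its imine nitrogen and N2. The count of double bonds is two on either side: one carbon-nitrogen and one carbon-oxygen in the reactant, one carbon-nitrogen and one carbon-carbon in the product. No hydrogen is bonded differently in the two drawings: C3 carries two hydrogens, N2 two and the imine nitrogen one.

Our convention, and no finding, settles which of several like atoms carries a label into the next step; apart from that an atom keeps its label through the whole chain.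

In the new molecule C6, O8, C9 and N2 make an open chain of three bonds, with C6 and N2 as its terminal atoms. The second step works on these four atoms: in step 2 C6-N2 forms and C6-O8 and C9-N2 break. At its saddle point the reacting atoms form a ring of four atoms. One side of that ring is the bond that forms and two sides are the bonds that break. The remaining side joins C9 and O8, and it is drawn single in the reactant and double in the product. How far apart are the atoms of the three changing bonds at this saddle point? The optimised geometry shows 1.85 Å for C6-N2 and 1.83 Å for C6-O8 and 1.47 Å for C9-N2 at the saddle point of step 2. The bond orders there are a C6-N2 bond order of 0.53, a C6-O8 bond order of 0.47 and a C9-N2 bond order of 0.89. For the fourth side of the ring the computed value is a C9-O8 bond order of 1.24.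

The products are `C=C(C)N` and `N=C=O`, with labels `C[C:6]([NH2:2])=[CH2:3]` and `N=[C:9]=[O:8]`. In the former, N2 sits on C6 beside the methyl group and the terminal methylene group. In the latter, C9 stands between its nitrogen and O8, with a double bond to each. One molecule has become two. From the first structure to the last, by the labels: C9-O8 and C6-N2 are there at the end and were not at the start; C9-C3, C6-O8 and C9-N2 were there at the start and are not at the end.

How high does this road stand, step by step, above its first structure? What is given here are electronic energies, without zero-point or thermal corrections, at B3LYP-D3/TZVP in the gas phase, and a barrier counts from the side before its step, each molecule optimised on its own. The energies are the RGD1 data set's own, at B3LYP-D3/TZVP; the set tied each saddle point to its reaction by a trained classifier and reports no path followed from any of them at a DFT level; bond orders and charges are ours, at B3LYP-D3(BJ)/def2-SVP on its geometries. No number here says that a molecule would take this road. Each step stands in the data set as an entry of its own, and we have laid them end to end: one entry's product is the next entry's reactant, and its energies in the two entries agree within 0.05 kcal/mol. Step by step, in kcal/mol from the starting molecule, a minus sign for below: barrier 70.3, saddle point 70.3, product 15.5; barrier 56.4, saddle point 71.9, products 11.0. Two measures of height can be set side by side: the largest barrier is step 1's, 70.3 kcal/mol; the largest rise, 71.9 kcal/mol, runs from the starting molecule to step 2's saddle point: judged by electronic energy, no step of this chain is called the slowest. On the last side of the profile: this chain ends 11.0 kcal/mol above the starting molecule. On its top: the highest point of this chain is the saddle point of step 2, 71.9 kcal/mol above the starting molecule. On the rise: the largest rise from a point of this chain to a later saddle point is 71.9 kcal/mol, from the starting molecule to the saddle point of step 2. For the second step, term by term: the product of step 1 lies 15.5 kcal/mol above the starting molecule; step 2's barrier is 56.4 kcal/mol; so its saddle point lies 71.9 kcal/mol above the starting molecule. For the product of the first step, seen in both directions: the way on from the product of step 1, 56.4 kcal/mol to get over step 2's saddle point, is higher than the way back, 54.7 kcal/mol to get over step 1's.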